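In the step `C[C:4]1=[C:2](c2ccc(F)cc2)[N:9](C)[C:5](=[O:3])[C:6]1=O>>C[C:4](/[C:2](c1ccc(F)cc1)=[N:9]/C)=[C:6]=O.[C-:5]#[O+:3]`, methyl groups sit on N9 and C4, a para-fluorophenyl group sits on C2, and carbonyl groups stand at the neighbouring carbons C5 and C6. The step drawn here, read from left to right, is a loss of carbon monoxide from a pyrrole-2,3-dione to an imidoylketene.

The left side holds one molecule, `C[C:4]1=[C:2](c2ccc(F)cc2)[N:9](C)[C:5](=[O:3])[C:6]1=O`, and the right side holds two. The ring of that one molecule has five members: four carbons and one nitrogen. Two bonds break, N9-C5 and C5-C6, and both end at the same carbon, the one that bears O3 as its carbonyl oxygen. No bond forms between atoms that stand apart on the left side.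

With both of its ring bonds gone, C5 stands with O3 alone as the small product, `[C-:5]#[O+:3]`. C5-O3 rises to a triple bond, drawn with a formal negative charge on C5 and a formal positive charge on O3.

The other product, `C/[N:9]=[C:2](/[C:4](C)=[C:6]=O)c1ccc(F)cc1`, is an open chain whose two ends are N9 and C6. At one end, N9-C2 rises to a double bond: N9, an amide nitrogen on the left side, is an imine nitrogen on the right. At the other end, C6-C4 rises to a double bond: C6, a ketone carbon on the left side, is drawn on the right with double bonds to two atoms, C4 and its oxygen. Between these ends, C4-C2, the double bond of the ring, drops to a single bond.

The two reaction energies told here are taken between the separate, relaxed molecules of the two sides, as the product side's energy less the reactant side's; everything here is at B3LYP-D3(BJ)/def2-SVP in the gas phase, the geometries and harmonic frequencies too; in this class one molecule becomes two; free energies are for ideal gases at 298.15 K, each species at 1 atm. This step's reaction energy is 42.9 kcal/mol in electronic energy and 26.6 kcal/mol in free energy: a correction of -16.3 kcal/mol. The entropy term alone comes to -13.2 kcal/mol: two molecules move and turn freely where one did, and what was vibration is now free motion; the rest of the correction, -3.1 kcal/mol, is zero-point energy and thermal enthalpy. Over all 8,144 computed steps in which one molecule becomes two, whatever their class, none larger than 24 non-hydrogen atoms, the correction has a median of -15.1 kcal/mol, and four in five lie between -17.1 kcal/mol and -13.3 kcal/mol; so a step of no known class is estimated by its electronic reaction energy less 15.1 kcal/mol, with 2.0 kcal/mol as the margin. That margin comes from the steps counted, most of which lose a small molecule, and does not hold for every class: many steps that split a molecule take off about 18 kcal/mol. Counting this class alone, 226 steps give a median correction of -16.5 kcal/mol, four in five between -17.0 kcal/mol and -15.8 kcal/mol; the step told here stands inside that range. The finer rule puts the reaction energy in free energy of a further step of the class at its electronic reaction energy less 16.5 kcal/mol, margin 0.7 kcal/mol (how far that range reaches from its median); neither margin says how accurate a reaction energy is at this level: each measures the spread of the correction. For this step the count of molecules alone leads to 27.8 kcal/mol, the calculation to 26.6 kcal/mol: a gap of 1.2 kcal/mol, inside the count's margin of 2.0 kcal/mol. By the class's rule the estimate is 42.9 kcal/mol less 16.5 kcal/mol, or 26.4 kcal/mol: a gap of 0.2 kcal/mol to the computed 26.6 kcal/mol, inside that rule's margin of 0.7 kcal/mol; here the class's rule comes nearer. This step's electronic reaction energy is better taken from ωB97M-V/def2-TZVP, which on the same geometries gives +32.3 kcal/mol.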